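Notes to self, one step, worked from the drawing: `N#Cc1ccc(/[CH:3]=[CH:2]/[CH2:4][B:1](Cl)Cl)cc1>>N#Cc1ccc([C@H:3]([CH:2]=[CH2:4])[B:1](Cl)Cl)cc1`.

The forecaster thought of the boron group walking from C4 across the allyl fragment to C3, bridging both carbons on the way. As drawn, from left to right, this step is a 1,3-borotropic shift of an allylboron compound.

Read the drawing before going on. B1 carries two chlorine atoms and sits on the methylene carbon C4. C4 is joined to C2, C2 is double-bonded to C3, and C3 carries the benzene ring, with the cyano group para to that attachment. In the product, B1 sits on C3, which now holds boron, one hydrogen, the ring and C2, and C2 is double-bonded to the terminal carbon C4. So B1-C3 forms and B1-C4 breaks. On the drawing, C2-C3 drops to a single bond and C4-C2 rises to a double bond. The two chlorines stay on boron, and the cyano group stays on the ring.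

The forecaster pictured one compact arrangement in which the empty p orbital of boron would interact with the allyl pi system. The two chlorines should donate lone-pair density into that p orbital. That donation should blunt the Lewis acidity behind the bridging, and the barrier should sit above that of a purely alkyl-substituted boron. On the carbon side, the forecaster reasoned that conjugation between the alkene and the cyano-bearing ring would be lost once the double bond moved to the terminal position. The product should recover some of that cost with boron on a benzylic carbon. The forecaster judged that the step would be mildly uphill overall. An uphill step should nudge the transition state toward the product side, and the symmetric bridging geometry should keep it close to the midpoint. The forecaster concluded that the transition state would be central. It expected both boron-carbon distances at that point to be elongated, with the forming B1-C3 slightly shorter than the breaking B1-C4. The forecaster inferred one figure for the barrier from the chlorines and the lost conjugation.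

Now the calculation, geometry before any energy. Take the bond that forms: it comes to a B1-C3 distance of 1.58 Å at the product end of the path. The optimised saddle point has a B1-C3 distance of 1.77 Å at the transition state, and the forecast of 2.10 Å for B1-C3 came out 0.33 Å too long. Now the bond that breaks, which starts from a B1-C4 distance of 1.57 Å at the reactant end of the path. The same optimised structure carries a B1-C4 distance of 1.89 Å at the transition state, and the forecast of 2.15 Å for B1-C4 came out 0.26 Å too long.

Next, how far each bond has come. Here bond orders are Wiberg bond orders in the IAO basis and charges are IAO charges, at B3LYP-D3(BJ)/def2-SVP. The two boron-carbon bonds show a B1-C3 bond order of 0.62 at the transition state and a B1-C4 bond order of 0.52. Within the allyl fragment, the computed structure has a C4-C2 bond order of 1.35 and a C2-C3 bond order of 1.16.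

Charges next, each atom at both points. Boron appears as B1 with a charge of 0.19 e at the reactant end of the path and B1 with a charge of 0.14 e at the transition state. For the carbon it leaves, the pair is C4 with a charge of -0.40 e at the reactant end of the path and C4 with a charge of -0.30 e at the transition state. The carbon it joins appears as C3 with a charge of -0.14 e at the reactant end of the path and C3 with a charge of -0.19 e at the transition state.

Back to the two boron-carbon bonds, now as progress. B1-C3 stands at 65% of its change in bond order, and B1-C4 stands at 49% of its change in bond order. B1-C3 is further along than B1-C4 at the transition state. The two forming and breaking bonds have made 57% of their change in bond order on average at the transition state, with a synchronicity of 0.86 at the transition state. The blind forecast that the transition state would be central holds: the saddle point is central.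

That leaves the height of the climb. The level is ωB97M-V/def2-TZVP//B3LYP-D3(BJ)/def2-SVP in the gas phase and the energies are given in electronic energy, unless something else is named; a barrier is counted from the minimum at the reactant end of the path. For this step the calculation gives a barrier in electronic energy above the minimum at the reactant end of the path at ωB97M-V/def2-TZVP//B3LYP-D3(BJ)/def2-SVP in the gas phase that comes to 22.7 kcal/mol. The blind forecast of 22.0 kcal/mol for the barrier in electronic energy above the minimum at the reactant end of the path at ωB97M-V/def2-TZVP//B3LYP-D3(BJ)/def2-SVP in the gas phase came out 0.7 kcal/mol too low, which counts as a hit.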